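Two ester groups sit on this ring, right next to the atoms that react: `CCOC(=O)[C:6]1=[C:1](C(=O)OC)[CH2:8][N:3]=[N:4][CH2:2]1>>CCOC(=O)[C:6]([C:1](C(=O)OC)=[CH2:8])=[CH2:2].[N:3]#[N:4]`. As drawn, from left to right, this step is a retro-Diels-Alder loss of dinitrogen from a 3,6-dihydropyridazine to a diene. The reactant, `CCOC(=O)[C:6]1=[C:1](C(=O)OC)[CH2:8][N:3]=[N:4][CH2:2]1`, is a six-membered ring of four carbons and two nitrogens. Going round it, C6 is double-bonded to C1, C1 is joined to the methylene carbon C8, C8 to N3, N3 is double-bonded to N4, N4 is joined to the methylene carbon C2, and C2 is joined back to C6. C1 carries the methyl ester and C6 the ethyl ester, each through its carbonyl carbon, so the ring's carbon-carbon double bond has an ester group at both ends. C8 and C2 each carry two hydrogens beyond their ring bonds, and N3 and N4 carry no substituent at all. The ester groups stand on the neighbours of the carbons bonded to nitrogen, and those two carbons bear only hydrogen. Six bonds change in this step. Two of them break: C8-N3 and C2-N4. Between the nitrogens, N3-N4 rises to a triple bond, and the pair leaves as dinitrogen, `N#N`. In the carbon chain, C8-C1 rises to a double bond, C6-C2 rises to a double bond, and C1-C6 drops to a single bond. The product, `[CH2:8]=[C:1]([C:6](=[CH2:2])C(=O)OCC)C(=O)OC`, is an open chain: a diene with methylene ends at C8 and C2, and with the methyl ester still on C1 and the ethyl ester still on C6. Geometries from B3LYP-D3(BJ)/def2-SVP; on them electronic energies in the gas phase, barriers from the reactant at its lowest located minimum. This step's barrier is 10.2 kcal/mol at B3LYP/def2-SVP and 10.0 kcal/mol at B3LYP-D3(BJ)/def2-SVP: it moves by -0.2 kcal/mol. For that change the class's median is -0.2 kcal/mol over 326 steps computed alike; eight of ten lie between -0.8 kcal/mol and +0.4 kcal/mol; this step lies inside that span. The class's median move, -0.2 kcal/mol, is small: what counts on a next step of this class computed alike is the allowance: the barrier at B3LYP/def2-SVP with the median added came within 0.6 kcal/mol of the barrier at B3LYP-D3(BJ)/def2-SVP in eight of ten or more of these steps. Tried on this step: 10.0 kcal/mol expected, 10.0 kcal/mol found at B3LYP-D3(BJ)/def2-SVP: off by 0.0 kcal/mol, inside the allowance.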